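Which bonds have to be made and broken in `c1cncc([C:9]2=[CH:7][C:10](=[O:8])[C:4](=[O:2])[O:1]2)c1>>c1cncc([C:9]([CH:7]=[C:10]=[O:8])=[O:1])c1.[C-:4]#[O+:2]`? O1-C4 and C4-C10 break. These are the two bonds that hold C4 in the ring, and with them gone C4 leaves, still joined to O2. No bond forms between atoms that were apart in the reactant. Every other change in the drawn structures is a change of order along a bond that stays.

What stands on the two sides of the arrow? The reactant `[O:8]=[C:10]1[CH:7]=[C:9](c2cccnc2)[O:1][C:4]1=[O:2]` is a five-membered ring of one oxygen and four carbons. Round the ring the atoms run O1, C9, C7, C10, C4 and back to O1. C4 and C10 are neighbouring carbonyl carbons, with O2 on C4 and O8 on C10, and C7 and C9 share the ring's carbon-carbon double bond. The products are `O=C=CC(=O)c1cccnc1`, an open chain, and `[C-]#[O+]`, a molecule of two atoms. The step drawn here, read from left to right, is a loss of carbon monoxide from a furan-2,3-dione to an alpha-oxoketene.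

How does the ring turn into the chain? O1 starts as the ring oxygen, bound to C4 and C9. In the product it is a carbonyl oxygen on C9 alone, and O1-C9 rises to a double bond. C7-C9, the double bond of the ring, drops to a single bond, and C10-C7 rises to a double bond. O8-C10 is drawn double on both sides of the arrow. C10 thus ends with double bonds to both C7 and O8, and this is the ketene unit. Going along the chain from the pyridine ring, the atoms run C9, C7, C10, O8, with O1 on C9. C4-O2, a double bond in the reactant, rises to a triple bond in the departing molecule. As drawn there, C4 carries a formal negative charge and O2 a formal positive one.

What sits on or next to the reacting atoms? C9 bears a pyridine ring, bound through a ring carbon that is one atom removed from the ring nitrogen. C7 bears one hydrogen. C4 and C10 carry their carbonyl oxygens and their neighbours in the ring, and nothing else. The pyridine ring stays on C9 on the product side, where C9 is the ketone carbon of the chain, joined to C7 and O1.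

How far a bond has come means the share that it has made of its change in Wiberg bond order between the path's two ends; energies are electronic, at B3LYP-D3(BJ)/def2-SVP, in the gas phase, counted from the minimum at the reactant end of the path. This step's barrier is 27.8 kcal/mol and its reaction energy +18.3 kcal/mol. The saddle point has O1-C4 at 2.07 Å (bond order 0.25) and C4-C10 at 2.07 Å (bond order 0.37).

At the saddle point the two breaking bonds have come 67% of their way on the mean; its class, 158 steps computed alike, has a median of 69%, with eight of ten from 65% to 74%: this step lies inside that span. Halved at the median of their reaction energies, +18.8 kcal/mol, these steps show a median of 67% at the saddle points of the less uphill half and of 72% in the other half: in this class the bonds have come less far at the saddle points of the less uphill steps; this step is of the less uphill half. Beside two other classes computed alike, from the most downhill on, each with its median reaction energy and the median of how far the bonds have come at its saddle points: 410 steps of the kind a 1,3-dipolar cycloaddition of a nitrile sulfide to an alkene: -33.6 kcal/mol, 27%; 434 steps of the kind a 1,3-dipolar cycloaddition of an azide to an alkene: -21.0 kcal/mol, 35%; this step's own class, 158 steps: +18.8 kcal/mol, 69%. In 78 of every 100 steps of this step's class the bond that stands in O1-C4's place is further along at the saddle point than the one in C4-C10's, in 0 the other way round; in 22 the two are level or no call can be made; in this step O1-C4 is the further along. Within 5 points of the median of this step's class: there lie eight of ten or more of its steps, and so much a next step of the class has to allow for; less far the less uphill that next step is. At the more reliable ωB97M-V/def2-TZVP the median reaction energy for the 1,3-dipolar cycloaddition of a nitrile sulfide to an alkene would be about -44 kcal/mol in place of -33.6 kcal/mol.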